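In `C[Si](C)(C)C[C:7]#[N+:8][CH-:5][C:2](C)=[O:6]>>C[Si](C)(C)C[c:7]1[o:6][c:2](C)[cH:5][n:8]1`, a trimethylsilylmethyl group sits on C7, the carbon at one end of a carbon-nitrogen triple bond, and an acetyl group sits on C5, with C2 as its carbonyl carbon and O6 as its carbonyl oxygen. As drawn, from left to right, this step is a ring closure of a C-acyl nitrile ylide to an oxazole. The left side is an open-chain molecule with formal charges of opposite sign on adjacent atoms: plus on N8 and minus on C5, which carries one hydrogen. The atoms C7, N8, C5, C2 and O6 form an unbranched run in this order, with C7 and O6 at its two ends. The right side, `C[c:2]1[cH:5][n:8][c:7](C[Si](C)(C)C)[o:6]1`, is a neutral oxazole, a five-membered ring with one oxygen and one nitrogen. The new bond is C7-O6, which joins the two ends of that run and closes the ring. None of the drawn connections is gone. In the drawing of the ring with localised double bonds, C7-N8 drops to a double bond, C2-O6 drops to a single bond, and C5-C2 rises to a double bond. The formal charges on N8 and C5 stand on the left side alone, and so does the carbonyl group. O6 is the ring oxygen on the right side, bound to C2 and C7. The class is one in which one molecule becomes another; geometries, harmonic frequencies and energies are all computed at B3LYP-D3(BJ)/def2-SVP in the gas phase; for both reaction energies the reactant side's energy is taken off the product side's: a difference between the reactant and the product, each at its lowest located minimum. A correction of +2.3 kcal/mol leads from this step's reaction energy of -34.0 kcal/mol in electronic energy to -31.7 kcal/mol with zero-point energy. With the count of molecules unchanged no vibration is won from free motion or lost to it; each vibration holds zero-point energy even at absolute zero, and the correction comes from how stiff the vibrations are on either side. Across all classes, over 17,607 computed steps in which one molecule becomes another (none larger than 26 non-hydrogen atoms), the corrections have 0.0 kcal/mol as their median, and four in five of them lie from -0.9 kcal/mol to +1.9 kcal/mol; for a step whose class is not counted, that gives the rule by the count of molecules: the electronic reaction energy as it stands, margin 1.9 kcal/mol. Counting this class alone, 54 steps give a median correction of +2.2 kcal/mol, four in five between +1.8 kcal/mol and +2.5 kcal/mol; this step lies inside that range. With the class known, add 2.2 kcal/mol to a further step's electronic reaction energy to get the one with zero-point energy, with a margin of 0.4 kcal/mol (how far that range reaches from its median: at least four in five of the counted steps stay within that margin); it is the correction's spread that the margin measures: how accurate the reaction energy is at this level is another matter. Here the rule by the count of molecules leaves -34.0 kcal/mol as it stands, and the calculation gives -31.7 kcal/mol: a gap of 2.3 kcal/mol, outside that rule's margin of 1.9 kcal/mol. By the class's median, -34.0 kcal/mol plus 2.2 kcal/mol, the estimate for this step is -31.8 kcal/mol: a gap of 0.1 kcal/mol to the computed -31.7 kcal/mol, inside the class's margin of 0.4 kcal/mol; on this step the class's rule is the closer of the two. This step's electronic reaction energy is better taken from ωB97M-V/def2-TZVP, which on the same geometries gives -42.2 kcal/mol.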